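Which of the two possible ring closures between `[O-]/[S+]=C/C1CC1` and `CC#Cc1ccoc1` has the lower barrier, and how do the two transition states and products compare?

Start with the drawn structures. In `C1CC1/[CH:1]=[S+:7]/[O-:9]` the carbon C1 carries a cyclopropyl group and one hydrogen and is double-bonded to S7. S7 carries the positive formal charge and is singly bonded to O9, which carries the negative one. In `C[C:4]#[C:3]c1ccoc1` a triple bond joins C3 and C4: C3 bears the furyl ring and C4 bears a methyl group. The atoms C1, S7 and O9 form a chain with two open ends, and the alkyne offers two carbons. These can pair up in two ways.

On path 1, C1-C4 forms and O9-C3 forms, giving `C[C:4]1=[C:3](c2ccoc2)[O:9][S:7][C@@H:1]1C1CC1`, in which the furyl-bearing carbon is bonded to oxygen. On path 2, C1-C3 forms and O9-C4 forms, giving `C[C:4]1=[C:3](c2ccoc2)[C@@H:1](C2CC2)[S:7][O:9]1`, in which the methyl-bearing carbon is bonded to oxygen. Each product is a five-membered ring holding C1, S7, O9, C3 and C4. In each, C1-S7 drops to a single bond and C3-C4 drops to a double bond.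

The forecaster reasoned that C1 would be the electrophilic end of the chain and O9 the nucleophilic end. It reasoned that the furyl ring would donate strongly into the triple bond, and that electron density would gather on C4. The forecaster thought that C3 would be best placed to carry a developing positive charge. The forecaster argued that C1 should therefore bond to C4 and that O9 should close the ring at C3. The forecaster thought that the cyclopropyl-bearing C1 would sit better beside the small methyl carbon than beside the carbon with the furyl ring, and that path 2 would put the oxygen on a carbon gaining nothing from conjugation. The forecaster expected that path 1 would have the lower barrier, and that the margin would be clear but not overwhelming.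

What follows is electronic energy at ωB97M-V/def2-TZVP on geometries from B3LYP-D3(BJ)/def2-SVP in the gas phase wherever nothing else is named, with each barrier counted from the separated molecules. The blind forecast that path 1 would have the lower barrier does not hold: the barrier in electronic energy above the separated molecules at ωB97M-V/def2-TZVP//B3LYP-D3(BJ)/def2-SVP in the gas phase on path 1, 24.0 kcal/mol, is higher than that on path 2, 22.0 kcal/mol. As to the size of the margin, the blind forecast of 2.5 kcal/mol for the gap by which path 1 would lie below the other, both barriers taken in electronic energy above the separated molecules at ωB97M-V/def2-TZVP//B3LYP-D3(BJ)/def2-SVP in the gas phase, came out 4.5 kcal/mol too large.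

Set side by side, the barrier in electronic energy above the separated molecules at ωB97M-V/def2-TZVP//B3LYP-D3(BJ)/def2-SVP in the gas phase of path 2 lies 2.0 kcal/mol below that of path 1, and path 2 is favoured over path 1, of the paths computed.

How far have the new bonds come at each transition state? Bond orders are Wiberg bond orders in the IAO basis, at B3LYP-D3(BJ)/def2-SVP. The optimised saddle point of the first path has C1-C4 at 2.21 Å and O9-C3 at 2.22 Å at the transition state of path 1. C1-C4 stands at 34% of its change in bond order, and O9-C3 stands at 25% of its change in bond order. The rival saddle point has C1-C3 at 2.30 Å and O9-C4 at 2.07 Å at the transition state of path 2. C1-C3 stands at 31% of its change in bond order, and O9-C4 stands at 30% of its change in bond order. C1-C3 and O9-C4 are about equally far along at the transition state of path 2. Across the pair, the transition state is early in both paths.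

Turning from the transition states to the two products, the reaction energy in electronic energy between the separate, relaxed molecules of the two sides at ωB97M-V/def2-TZVP//B3LYP-D3(BJ)/def2-SVP in the gas phase on path 1, -49.9 kcal/mol, is higher than that on path 2, -51.8 kcal/mol.

The barriers can also be read on the method that supplied the geometries. There, the barrier in electronic energy above the separated molecules at B3LYP-D3(BJ)/def2-SVP in the gas phase on path 1, 14.0 kcal/mol, is higher than that on path 2, 12.0 kcal/mol.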